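Bonds to change, by label, in `CC(C)(C)C=[C:1]=[O:4].O=[C:9]=[CH:5]Cl>>CC(C)(C)/C=[C:1]1\[O:4][C:9](=O)[C@H:5]1Cl`: C5-C1 forms, C9-O4 forms, C5-C9 drops to a single bond, C1-O4 drops to a single bond. The step drawn here, read from left to right, is a [2+2] cycloaddition of two ketenes to a 4-alkylidene beta-lactone (the diketene type).

Note to self: start with who is who. `CC(C)(C)C=[C:1]=[O:4]` is the ketene with the tert-butyl group. Its central carbon C1 carries two double bonds, one to O4 and one to a carbon that bears one hydrogen and the tert-butyl group. `O=[C:9]=[CH:5]Cl` is the ketene with the chlorine. Its central carbon C9 carries two double bonds as well, one to C5 and one to an oxygen without a label, and C5 bears one hydrogen and the chlorine.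

Next, which double bond of each ketene takes part. The tert-butyl ketene reacts through its carbon-oxygen double bond, C1-O4. The chlorine ketene reacts through its carbon-carbon double bond, C5-C9. The new links run crosswise: C5 joins C1, and C9 joins O4. The other two double bonds stay as drawn, the one from C1 to the carbon with the tert-butyl group and the one from C9 to its unlabelled oxygen.

The product `CC(C)(C)/C=[C:1]1\[O:4][C:9](=O)[C@H:5]1Cl` has a new four-membered ring running C1, O4, C9, C5 and back to C1. C1 now bears O4, C5 and the double bond out of the ring. O4 is the ring oxygen between C1 and C9. C9 bears O4, C5 and its carbonyl oxygen. C5 bears C1, C9, the chlorine and one hydrogen, and it is drawn as a stereocentre.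

Both barriers are electronic energies in the gas phase, counted from the separated molecules, on geometries from B3LYP-D3(BJ)/def2-SVP. 16.4 kcal/mol at B3LYP-D3(BJ)/def2-SVP, 18.2 kcal/mol at B3LYP-D3(BJ)/def2-TZVP: this step's barrier moves by +1.8 kcal/mol between the two. In its class, 266 steps computed alike, the same change comes to +2.5 kcal/mol in the median and to between +1.2 kcal/mol and +3.4 kcal/mol in eight of ten: this step lies inside that span. Add the class's median to a barrier at B3LYP-D3(BJ)/def2-SVP: in eight of ten or more of these steps the sum lay within 1.3 kcal/mol of the barrier at B3LYP-D3(BJ)/def2-TZVP; on a next step of the class allow for as much. This step's own sum, 18.9 kcal/mol, misses its barrier at B3LYP-D3(BJ)/def2-TZVP by 0.7 kcal/mol: within the allowance.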